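What can be read off `Fc1ccc(/[CH:6]=[CH:8]/[CH2:3][O:9][CH:2]=[CH2:7])cc1` before any energy is known? C6 carries the fluorophenyl ring and is doubly bonded to C8. C8 is joined to the methylene carbon C3, and C3 to the ether oxygen O9. On the other side of O9 stands a vinyl group, C2 and its terminal carbon C7. In the product `Fc1ccc([C@H:6]([CH2:7][CH:2]=[O:9])[CH:8]=[CH2:3])cc1` C7-C6 forms and O9-C3 breaks. C2-O9 rises to a double bond, which gives an aldehyde, and C3-C8 rises to a double bond, which gives a terminal vinyl group. C7-C2 drops to a single bond, and C8-C6 drops to a single bond. At the transition state the reacting atoms form a ring of six atoms, a boat.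

What would one expect for the energies? The forecaster reasoned that trading an enol ether for an aldehyde should release energy. It reasoned that the product would give some of this back, since the aryl ring would no longer be conjugated with an alkene. For the barrier the forecaster assumed a chair path as the reference and expected the boat to lie above it. The forecaster thought the aryl group on C6 would steady the transition state somewhat, but that its size should cost something in the boat.

Which number is meant by the barrier has to be fixed next: the level is ωB97M-V/def2-TZVP//B3LYP-D3(BJ)/def2-SVP in the gas phase and the energies are given in electronic energy, unless something else is named; a barrier is counted from the reactant at its lowest located minimum. The saddle point then stands at a barrier in electronic energy above the reactant at its lowest located minimum at ωB97M-V/def2-TZVP//B3LYP-D3(BJ)/def2-SVP in the gas phase that comes to 37.7 kcal/mol. On the height of the climb, the blind forecast of 32.0 kcal/mol for the barrier in electronic energy above the reactant at its lowest located minimum at ωB97M-V/def2-TZVP//B3LYP-D3(BJ)/def2-SVP in the gas phase came out 5.7 kcal/mol too low. Across the whole step the computed balance is a reaction energy of -14.4 kcal/mol in electronic energy between the separate, relaxed molecules of the two sides at ωB97M-V/def2-TZVP//B3LYP-D3(BJ)/def2-SVP in the gas phase. The blind forecast of -17.0 kcal/mol for the reaction energy in electronic energy between the separate, relaxed molecules of the two sides at ωB97M-V/def2-TZVP//B3LYP-D3(BJ)/def2-SVP in the gas phase came out 2.6 kcal/mol too low.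

From where else can one count? Following the path back from the saddle point yields a barrier in electronic energy above the minimum at the reactant end of the path at ωB97M-V/def2-TZVP//B3LYP-D3(BJ)/def2-SVP in the gas phase that comes to 37.0 kcal/mol.

What do other levels make of the same geometries? In the calculation, keeping the structures of the saddle point and of the minima on both sides as B3LYP-D3(BJ)/def2-SVP gave them, the barrier in electronic energy above the reactant at its lowest located minimum in the gas phase is 31.2 kcal/mol at B3LYP-D3(BJ)/def2-SVP, 33.3 kcal/mol at PBE0-D3(BJ)/def2-TZVP, 37.1 kcal/mol at ωB97X-D/def2-TZVP and 37.7 kcal/mol at ωB97M-V/def2-TZVP. As for the shifts, set against B3LYP-D3(BJ)/def2-SVP, PBE0-D3(BJ)/def2-TZVP//B3LYP-D3(BJ)/def2-SVP raises the barrier, counted from the reactant at its lowest located minimum, by 2.1 kcal/mol, both in electronic energy in the gas phase. Likewise, set against B3LYP-D3(BJ)/def2-SVP, ωB97X-D/def2-TZVP//B3LYP-D3(BJ)/def2-SVP raises the barrier, counted from the reactant at its lowest located minimum, by 5.9 kcal/mol, both in electronic energy in the gas phase.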